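The question is which bonds change between the named atoms in the step `CC[S:5]([CH2:1][CH3:3])=[N:8]S(=O)(=O)C(F)(F)F>>[CH2:3]=[CH2:1].CC[S:5][NH:8]S(=O)(=O)C(F)(F)F`, and what barrier the step has. In the reactant `CC[S:5]([CH2:1][CH3:3])=[N:8]S(=O)(=O)C(F)(F)F`, S5 bears two ethyl groups and a double bond to N8. N8 bears a sulfonyl group, and the sulfur of that group carries a trifluoromethyl group. One ethyl group is the reacting one: its methylene carbon C1 is bonded to S5, and its methyl carbon C3 bears H3 among its three hydrogens. As drawn, from left to right, this step is a syn elimination of a sulfilimine over five centres, the nitrogen taking the beta hydrogen, giving an alkene and a sulfenamide. The five centres are C3, H3, N8, S5 and C1. Two bonds break: H3-C3 and C1-S5. One bond forms: H3-N8. C3-C1 rises to a double bond, and C1 and C3 are the two methylene ends of `[CH2:3]=[CH2:1]`. In the other product, `CC[S:5][NH:8]S(=O)(=O)C(F)(F)F`, a single bond joins S5 and N8; S5 now bears the remaining ethyl group and N8, while N8 bears the former H3 and the sulfonyl group. The class here is one where one molecule passes through the saddle point; the barriers stand above the reactant at its lowest located minimum, and B3LYP-D3(BJ)/def2-SVP, gas phase, supplied energies, geometries and harmonic frequencies. A barrier with zero-point energy is the electronic barrier plus the change in the energy that vibrations retain at absolute zero. The correction of -3.9 kcal/mol carries this step's electronic barrier, 24.6 kcal/mol, to the barrier with zero-point energy, 20.7 kcal/mol. In the 95 steps counted for this class the median correction is -3.7 kcal/mol, four in five from -3.9 kcal/mol to -3.5 kcal/mol; this step's correction lies at the lower end of that range. Taking 3.7 kcal/mol off the electronic barrier of each of these steps gave the one with zero-point energy to within 0.2 kcal/mol in at least four cases in five: the margin to keep. Tried on this step: 24.6 kcal/mol with 3.7 kcal/mol taken off comes to 20.9 kcal/mol; the calculation gives 20.7 kcal/mol: 0.2 kcal/mol off, inside the margin. B3LYP-D3(BJ)/def2-SVP puts this step's electronic barrier too low: on the same geometries ωB97M-V/def2-TZVP gives 36.5 kcal/mol.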